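Student: How high is the barrier for this rearrangement through the boat, and what does its transition state look like?

Let us begin where the forecaster began, with nothing but the two drawings. The reactant is `Brc1ccc([C@@H:7]([O:8][CH:2]=[CH2:1])[CH:4]=[CH2:3])cc1` and the product is `Brc1ccc(/[CH:7]=[CH:4]/[CH2:3][CH2:1][CH:2]=[O:8])cc1`. Read them side by side. O8 is bonded to C7 and to C2. C7 also carries the bromophenyl ring and the vinyl group made of C4 and C3. In the product O8 is the oxygen of an aldehyde on C2, and the carbon chain runs from C2 through C1, C3 and C4 to C7. The bond O8-C7 breaks. The bond C1-C3 forms. The reacting atoms make a ring of six atoms at the saddle point, and its shape is a boat.

The forecaster thought at once of a sigmatropic shift of an allyl vinyl ether, expected to pass through that six-membered array without an intermediate. It reasoned that a boat should cost more than a chair. The forecaster argued that the aryl ring on C7 would stabilise whatever positive or radical character builds on that carbon as its bond to oxygen stretches. Bond breaking should therefore run in front of bond making, it reasoned, so that the oxygen would already be pulled away while the two carbon termini would still be distant. The forecaster judged that the remote bromine would change little. It thought that the developing conjugation of the new alkene with the ring should bring the barrier down, and that the boat shape would give part of that advantage back. Weighing these, the forecaster expected neither bond change to have gone very far at the saddle point, so it guessed a transition state midway along the path.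

Now to the optimised saddle point, starting with the bond that is being made. The two carbon termini stand apart, with C1-C3 at 2.62 Å at the transition state, against C1-C3 at 1.53 Å at the product end of the path. On that distance, the blind forecast of 2.30 Å for C1-C3 at the transition state was 0.32 Å too short.

The bond to oxygen comes next. It starts as O8-C7 at 1.42 Å at the reactant end of the path, and the saddle point has O8-C7 at 2.02 Å at the transition state. The forecast of 1.95 Å for O8-C7 was 0.07 Å too short, which counts as a hit.

Lengths tell where the atoms are; bond orders tell how much bonding remains between them. A word on the terms: by bond order is meant the Wiberg bond order in the IAO basis, by charge the IAO charge, at B3LYP-D3(BJ)/def2-SVP. The structure at the top of the path shows C1-C3 with a bond order of 0.21 at the transition state and O8-C7 with a bond order of 0.35. Expressed as progress, C1-C3 has covered 20% of the way to its product bond order, while O8-C7 has covered 63% of the way to its product bond order. The calculation also finds that at the transition state, O8-C7 is further along than C1-C3. The four bonds of the frame that change their order can be read in the same way: there are C2-O8 with a bond order of 1.39 at the transition state and C7-C4 with a bond order of 1.31. Their two partners are C1-C2 with a bond order of 1.56 and C4-C3 with a bond order of 1.64. For the whole event, the two forming and breaking bonds have made 42% of their change in bond order on average. As to where the saddle point lies on the path, the blind forecast that the transition state would be central holds: the saddle point is central.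

That leaves your question about the height. The convention must be fixed: energies are given in electronic energy at ωB97M-V/def2-TZVP//B3LYP-D3(BJ)/def2-SVP in the gas phase, unless something else is named, and a barrier is counted from the minimum at the reactant end of the path. The overall change from ether to aldehyde comes out as a reaction energy of -20.0 kcal/mol in electronic energy between the minima at the two ends of the path at ωB97M-V/def2-TZVP//B3LYP-D3(BJ)/def2-SVP in the gas phase. The climb to the boat-shaped saddle point is a 34.2 kcal/mol barrier in electronic energy above the minimum at the reactant end of the path at ωB97M-V/def2-TZVP//B3LYP-D3(BJ)/def2-SVP in the gas phase. Set against that number, the blind forecast of 30.0 kcal/mol for the barrier in electronic energy above the minimum at the reactant end of the path at ωB97M-V/def2-TZVP//B3LYP-D3(BJ)/def2-SVP in the gas phase was 4.2 kcal/mol too low.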